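What number should I quote as the barrier when this ring loses carbon dioxide?

Start with the drawing, `CO[C:7]1=[C:3](c2ccccn2)[CH2:6][O:5][C:9](=O)[CH2:1]1>>CO[C:7]([C:3](c1ccccn1)=[CH2:6])=[CH2:1].O=[C:9]=[O:5]`. In the six-membered ring of the reactant, C7 carries a methoxy group, C3 carries a pyridyl ring, and a double bond joins C7 and C3. C6 is the methylene between C3 and O5, C9 is the carbonyl carbon bonded to O5, and C1 is the methylene between C9 and C7. Two bonds break, C1-C9 and C6-O5. C1-C7 rises to a double bond. C3-C6 rises to a double bond. C7-C3 drops to a single bond. O5-C9 rises to a double bond. The step drawn here, read from left to right, is a retro-hetero-Diels-Alder loss of carbon dioxide from a 3,6-dihydro-2-pyranone to a diene.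

The forecaster reasoned that positive character at C6 would spread through C3 and C7 onto the methoxy oxygen as C6-O5 stretched. It expected the departing O5 to build carboxylate character that the neighbouring carbonyl would support. The forecaster argued that this polar help should bring the barrier beneath that of an unassisted fragmentation of a carbocycle. Two bonds would still have to stretch at once, so it expected a barrier to persist. The forecaster reasoned that the two lost sigma bonds would be paid for by two conjugated pi bonds and very stable carbon dioxide. It expected the products to lie above the reactant in electronic energy.

To put numbers on this, what follows is electronic energy at ωB97M-V/def2-TZVP on geometries from B3LYP-D3(BJ)/def2-SVP in the gas phase wherever nothing else is named, with each barrier counted from the reactant at its lowest located minimum. For this saddle point the calculation gives a barrier in electronic energy above the reactant at its lowest located minimum at ωB97M-V/def2-TZVP//B3LYP-D3(BJ)/def2-SVP in the gas phase that comes to 36.1 kcal/mol. The blind forecast of 40.0 kcal/mol for the barrier in electronic energy above the reactant at its lowest located minimum at ωB97M-V/def2-TZVP//B3LYP-D3(BJ)/def2-SVP in the gas phase was 3.9 kcal/mol too high.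

Now take the kinds of energy in turn. The first correction brings a barrier in electronic energy with zero-point energy above the reactant at its lowest located minimum at ωB97M-V/def2-TZVP//B3LYP-D3(BJ)/def2-SVP in the gas phase that comes to 34.2 kcal/mol. Next comes a barrier in enthalpy above the reactant at its lowest located minimum at ωB97M-V/def2-TZVP//B3LYP-D3(BJ)/def2-SVP in the gas phase that comes to 34.0 kcal/mol. The free energy of activation is the difference in Gibbs free energy between the saddle point and the reactant, the quantity that enters a rate expression. The harmonic treatment arrives at a barrier in free energy (harmonic, 1 M) above the reactant at its lowest located minimum at ωB97M-V/def2-TZVP//B3LYP-D3(BJ)/def2-SVP in the gas phase that comes to 35.1 kcal/mol. Treating the low modes differently gives a barrier in free energy (low modes after Grimme, 1 M) above the reactant at its lowest located minimum at ωB97M-V/def2-TZVP//B3LYP-D3(BJ)/def2-SVP in the gas phase that comes to 34.6 kcal/mol.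

Now keep the geometries and change the method. On the geometries optimised at B3LYP-D3(BJ)/def2-SVP, the saddle point's and those of the minima on both sides, the barrier in electronic energy above the reactant at its lowest located minimum in the gas phase comes to 32.9 kcal/mol at B3LYP-D3(BJ)/def2-SVP, 38.2 kcal/mol at M06-2X/def2-TZVP, 34.7 kcal/mol at ωB97X-D/6-311+G(d,p), 35.8 kcal/mol at ωB97X-D/def2-TZVP and 36.1 kcal/mol at ωB97M-V/def2-TZVP. One method can also be read as a shift. Set against B3LYP-D3(BJ)/def2-SVP, M06-2X/def2-TZVP//B3LYP-D3(BJ)/def2-SVP raises the barrier, counted from the reactant at its lowest located minimum, by 5.3 kcal/mol, both in electronic energy in the gas phase.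

Continuum solvent comes last. Going from the gas phase to a conductor-like polarizable continuum model of acetonitrile at B3LYP-D3(BJ)/def2-SVP, in electronic energy, lowers the barrier, counted from the reactant at its lowest located minimum, by 3.8 kcal/mol.

Where does the step lead? The path shows a reaction energy of -2.4 kcal/mol in electronic energy between the minima at the two ends of the path at ωB97M-V/def2-TZVP//B3LYP-D3(BJ)/def2-SVP in the gas phase. The products show a reaction energy of 1.0 kcal/mol in electronic energy between the separate, relaxed molecules of the two sides at ωB97M-V/def2-TZVP//B3LYP-D3(BJ)/def2-SVP in the gas phase. The blind forecast of 6.0 kcal/mol for the reaction energy in electronic energy between the separate, relaxed molecules of the two sides at ωB97M-V/def2-TZVP//B3LYP-D3(BJ)/def2-SVP in the gas phase was 5.0 kcal/mol too high.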